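Let us start with what is on the board: `C[C@@H:6]1[O:3][CH:5]=[C:8]1c1ccoc1>>C/[CH:6]=[C:8](/c1ccoc1)[CH:5]=[O:3]`. C6 carries a methyl group and a hydrogen, and it is bonded to O3. C8 carries a furan ring, C5 carries a hydrogen, and these two atoms share the double bond of the ring. That ring has four atoms: C6, O3, C5 and C8.

The step drawn here, read from left to right, is a four-electron ring opening of a 2H-oxete.

Reading across the arrow, O3-C6 breaks, O3-C5 rises to a double bond, C8-C6 rises to a double bond, and C5-C8 drops to a single bond. How high is the saddle point of this change? And when we say "the barrier", which of several possible numbers do we mean?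

We need a convention on the board before we quote anything: unless something else is named, an energy here is an electronic energy at ωB97M-V/def2-TZVP on geometries from B3LYP-D3(BJ)/def2-SVP in the gas phase, and a barrier is counted from the reactant at its lowest located minimum. On that footing, the calculation gives the step a barrier in electronic energy above the reactant at its lowest located minimum at ωB97M-V/def2-TZVP//B3LYP-D3(BJ)/def2-SVP in the gas phase that comes to 32.9 kcal/mol.

Now we walk through the kinds of energy, one at a time. Zero-point energy is the vibrational energy that a molecule retains even at absolute zero. With that term included, we write down a barrier in electronic energy with zero-point energy above the reactant at its lowest located minimum at ωB97M-V/def2-TZVP//B3LYP-D3(BJ)/def2-SVP in the gas phase that comes to 31.0 kcal/mol. On the geometry's own level, going from electronic energy to electronic energy with zero-point energy at B3LYP-D3(BJ)/def2-SVP in the gas phase lowers the barrier, counted from the reactant at its lowest located minimum, by 1.8 kcal/mol.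

Enthalpy is the next entry, with a barrier in enthalpy above the reactant at its lowest located minimum at ωB97M-V/def2-TZVP//B3LYP-D3(BJ)/def2-SVP in the gas phase that comes to 31.0 kcal/mol. Its counterpart on the geometry's own level is a clause of its own: going from electronic energy to enthalpy at B3LYP-D3(BJ)/def2-SVP in the gas phase lowers the barrier, counted from the reactant at its lowest located minimum, by 1.9 kcal/mol.

Free energy comes next, as a barrier in free energy (harmonic, 1 atm) above the reactant at its lowest located minimum at ωB97M-V/def2-TZVP//B3LYP-D3(BJ)/def2-SVP in the gas phase that comes to 31.0 kcal/mol. Here too we note the shift: going from electronic energy to free energy (harmonic, 1 atm) at B3LYP-D3(BJ)/def2-SVP in the gas phase lowers the barrier, counted from the reactant at its lowest located minimum, by 1.8 kcal/mol. The low modes get their own treatment in a barrier in free energy (low modes after Grimme, 1 atm) above the reactant at its lowest located minimum at ωB97M-V/def2-TZVP//B3LYP-D3(BJ)/def2-SVP in the gas phase that comes to 31.0 kcal/mol. Changing the standard state brings us to a barrier in free energy (harmonic, 1 M) above the reactant at its lowest located minimum at ωB97M-V/def2-TZVP//B3LYP-D3(BJ)/def2-SVP in the gas phase that comes to 31.0 kcal/mol. With both choices made, we have a barrier in free energy (low modes after Grimme, 1 M) above the reactant at its lowest located minimum at ωB97M-V/def2-TZVP//B3LYP-D3(BJ)/def2-SVP in the gas phase that comes to 31.0 kcal/mol.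

Now we keep the geometries and change the level instead. The barrier in electronic energy above the reactant at its lowest located minimum in the gas phase, always with the saddle point and the minima on both sides as optimised at B3LYP-D3(BJ)/def2-SVP, comes to 29.4 kcal/mol at B3LYP-D3(BJ)/def2-SVP, 27.9 kcal/mol at B3LYP-D3(BJ)/def2-TZVP, 35.3 kcal/mol at M06-2X/6-311+G(d,p), 32.5 kcal/mol at PBE0-D3(BJ)/def2-TZVP and 32.9 kcal/mol at ωB97M-V/def2-TZVP. Each of these can be held up against the level that produced the geometries. We take them in turn. For the first, set against B3LYP-D3(BJ)/def2-SVP, B3LYP-D3(BJ)/def2-TZVP//B3LYP-D3(BJ)/def2-SVP lowers the barrier, counted from the reactant at its lowest located minimum, by 1.5 kcal/mol, both in electronic energy in the gas phase. For the second, set against B3LYP-D3(BJ)/def2-SVP, M06-2X/6-311+G(d,p)//B3LYP-D3(BJ)/def2-SVP raises the barrier, counted from the reactant at its lowest located minimum, by 5.9 kcal/mol, both in electronic energy in the gas phase. For the third, set against B3LYP-D3(BJ)/def2-SVP, PBE0-D3(BJ)/def2-TZVP//B3LYP-D3(BJ)/def2-SVP raises the barrier, counted from the reactant at its lowest located minimum, by 3.1 kcal/mol, both in electronic energy in the gas phase.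

Where does the step lead? The geometry's own level gives a reaction energy in electronic energy between the minima at the two ends of the path at B3LYP-D3(BJ)/def2-SVP in the gas phase that comes to -23.4 kcal/mol. Our home level gives a reaction energy in electronic energy between the minima at the two ends of the path at ωB97M-V/def2-TZVP//B3LYP-D3(BJ)/def2-SVP in the gas phase that comes to -20.2 kcal/mol.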